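Can you walk me through this step, `CC(C)(C)O[C:3]1=[CH:1][C@H:8](C)[N:4]=[N:9][CH2:7]1>>CC(C)(C)O[C:3](/[CH:1]=[CH:8]\C)=[CH2:7].[N:9]#[N:4]`, and tell me how high its barrier is?

Begin with what sits on and around the reacting atoms. The reactant is `C[C@H:8]1[CH:1]=[C:3](OC(C)(C)C)[CH2:7][N:9]=[N:4]1`, a six-membered ring holding one carbon-carbon double bond and one nitrogen-nitrogen double bond. Go round it atom by atom. C3 carries the tert-butoxy group through its oxygen, and the carbon-carbon double bond joins C3 to C1, which carries one hydrogen. Next along the ring stands C8, a stereocentre that bears the methyl group and one hydrogen. C8 is bonded to N4, N4 is double-bonded to N9, and N9 is bonded to C7, a methylene carbon joined back to C3. Each nitrogen therefore has one carbon neighbour: N4 has C8, and N9 has C7.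

Now read across the arrow. The right side holds two molecules, the nitrogen molecule `[N:9]#[N:4]` and the open-chain diene `[CH2:7]=[C:3](/[CH:1]=[CH:8]\C)OC(C)(C)C`. Neither nitrogen keeps a bond to carbon, so C8-N4 breaks and C7-N9 breaks. N9-N4 becomes the triple bond of the nitrogen molecule. The four carbons C7, C3, C1 and C8 stay linked in that order and form the backbone of the diene. Along that backbone, C8-C1 rises to a double bond, C3-C7 rises to a double bond, and C1-C3 drops to a single bond. The tert-butoxy group stays on C3, and the methyl group stays on C8.

So much for the structures. How high is the climb for this step?

No structure was relaxed in a solvent: each number there rests on single points at the gas-phase geometries and is set against the gas phase; energies are electronic, at B3LYP-D3(BJ)/def2-SVP, the barrier counted from the minimum at the reactant end of the path; 0.5 kcal/mol or less counts as about the same.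

The calculation finds a barrier of 12.5 kcal/mol in the gas phase for this step.

In acetonitrile the conductor-like model raises the barrier by 2.2 kcal/mol and SMD raises it by 2.8 kcal/mol.

In toluene the conductor-like model raises the barrier by 1.2 kcal/mol and SMD raises it by 1.5 kcal/mol.

Of the two solvents in the conductor-like model, acetonitrile gives the higher barrier, by 1.0 kcal/mol.

The charges are IAO charges.

The labelled atoms are the ring carbons C1, C3, C7 and C8 and the ring nitrogens N4 and N9, and the bonds that change at them are C8-N4 and C7-N9, which break, C8-C1 and C3-C7, which rise to double bonds, C1-C3, which drops to a single bond, and N9-N4, which becomes a triple bond.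

At the transition state the labelled atoms bear about as much charge, signs aside, as at the reactant end of the path.

In every 100 steps computed alike whose labelled atoms bear about as much charge, signs aside, at the transition state, acetonitrile in the conductor-like model lowers the barrier in 51, raises it in 16 and leaves it about the same in 33: this step belongs to the 16 with the higher barrier; in SMD acetonitrile raises this step's barrier.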